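The groups next to the metal open the step: `O=C(c1nc2c[c:1]([Br:4])ccc2s1)N1CCN(c2ccccc2)CC1.[Cu:3]<-1(<-[n]2c(cccc2)-c2[n]1cccc2)[N:2]1CCCC1=O>>[Cu:3]<-1([Br:4])([N:2]2C(CCC2)=O)([c:1]2ccc3sc(nc3c2)C(=O)N2CCN(c3ccccc3)CC2)<-[n]2c(cccc2)-c2[n]1cccc2`. At the start Cu3 carries bipyridine and a deprotonated pyrrolidinone. The pyrrolidinone ring holds its carbonyl carbon next to N2. The two molecules lie together as one complex at the start. The aryl halide is not yet bound to Cu3 at the start, and its approach is part of the climb. In that partner Br4 sits on C1, a carbon of the benzene ring of a benzothiazole, and the thiazole ring carries a carbonyl joined to a piperazine with a phenyl group. In kind, the step is an oxidative addition of an aryl halide to a neutral copper complex. As the drawing has it, Cu3-C1 and Cu3-Br4 form, and C1-Br4 breaks. The neural network potential OrbMol v2 produced energies and geometries. The complex was taken as a singlet throughout.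

The forecaster was given the drawing, the kind of step, the method and a note on the starting form, but no number. The forecaster read the starting copper as a low-valent, electron-rich centre, made nucleophilic by the anionic nitrogen N2. Against this the forecaster weighed the climb to an uncomfortable high-valent form of copper, with new ligands arriving in a coordination sphere mistakenly taken to be already filled, though the starting copper is in fact coordinatively unsaturated. The fused thiazole ring and its amide carbonyl were taken to withdraw electron density and to lower the acceptor orbital of C1-Br4, which favoured attack at C1. Even so, the aryl bromide bond looked strong, nothing around the complex was there to steady the charge shifting towards Br4, and any favourable contact between the partners at the start added to the climb, so a substantial barrier seemed likely. The high-valent product looked crowded, and its new bonds seemed only partly to repay the broken bond and the cost of oxidising copper, which pointed to an uphill step. For an uphill step the forecaster expected a fairly late saddle point, with Cu3-C1 already almost formed and C1-Br4 stretched well beyond its normal length.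

In the starting form C1-Br4 is 1.90 Å, at the top of the barrier 2.27 Å, in the final form 2.92 Å. The guess of 2.15 Å for C1-Br4 in the transition structure proved 0.12 Å too short. Cu3-C1 is 2.00 Å at the top of the barrier and 1.89 Å in the final form. The guess for Cu3-C1 at the saddle point, 1.98 Å, turned out 0.02 Å too short. Cu3-Br4 moves from 2.35 Å at the top of the barrier to 2.30 Å in the final form. Cu3-N2 runs from 1.96 Å at the top of the barrier to 1.89 Å in the final form. The angle C1-Cu3-Br4 is 62° at the top of the barrier and 88° in the final form. The angle N2-Cu3-C1 goes from 95° at the top of the barrier to 85° in the final form. OrbMol v2 was fitted to ωB97M-V/def2-TZVPD; a small network taught at this level on like steps corrected the electronic energies. The energy profile comes next. Gas-phase electronic energy is meant, measured from the first minimum. The step climbs over a 36.7 kcal/mol barrier. One arrangement and conformer of the partners was followed, and a lower one is not ruled out. The guess for the barrier, 27.0 kcal/mol, proved 9.7 kcal/mol too low. The step ends 29.4 kcal/mol above its start. The final form faces a return barrier of 7.3 kcal/mol. For the end minus the start the forecast came to 9.0 kcal/mol, 20.4 kcal/mol too low. Just this step of the cycle was calculated. One nitrogen of the chelating ligand is held only loosely by copper once this step has ended.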